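`NS(=O)(=O)Oc1ccc2c(c1)[C:8](=[O:4])CC2.[FeH2:5]<-1<-2(<-[P:1](C(C)C)(C(C)C)CC[NH:3]2CC[P:2]1(C(C)C)C(C)C)<-[C-]#[O+]>>[FeH+:5]<-1<-2(<-[P:1](C(C)C)(CC[NH:3]2CC[P:2]1(C(C)C)C(C)C)C(C)C)<-[C-]#[O+].NS(=O)(=O)Oc1ccc2c(c1)[C@H:8]([O-:4])CC2`. You asked how much energy this step costs, and the drawing is the place to start. At its left end an amino group sits on a sulfur bearing oxo groups, and an oxygen links that sulfur, part of a sulfamate ester, to a benzene ring. The benzene ring shares an edge with a five-membered ring holding the ketone, C8 with O4. Next comes the partner, where N3 carries H3 and Fe5 carries the hydrides H5a and H5b. In the starting complex Fe5 carries carbon monoxide and an amine pincer with two diisopropylphosphino arms. Arrows in the drawing mark ligands that give both electrons of the bond. The two molecules form a single complex at the start. The change drawn is a hydride transfer from iron to a carbonyl carbon, which gives an ion pair. As drawn, C8-H5a forms, and Fe5-H5a breaks. OrbMol v2 (a neural network potential) supplied the structures and energies. All three points were computed with paired spins, as a singlet.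

The forecaster was given the structures, the type of step, the method and a remark on the start, but no number. The forecaster took the metal for a neutral ferrous centre with H5a and H5b opposite each other, which left the Fe5-H5a bond weak and H5a unusually hydridic. It judged that carbon monoxide withdrew a little density, while the electron-rich phosphine arms kept the metal a strong hydride donor. It took H3 to polarise the carbonyl from the start and to supply most of the stabilisation as charge built on O4, with no proton moving in this step. Attack on C8 cost the aryl ketone its conjugation, it reasoned, yet the electron-withdrawing sulfamate ester made C8 more electrophilic and the five-membered ring left it relatively unhindered. Charge separation looked expensive, but the forecaster counted on the pair staying in contact and on H5b helping the cationic iron tolerate its open site, and it settled on a step slightly uphill with a low barrier. It pictured the saddle as slightly early to central, with Fe5-H5a only a little stretched and C8-H5a still far from its final length.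

Now for the calculation itself. OrbMol v2 imitates ωB97M-V/def2-TZVPD, and a small network taught at that level on like steps corrected the electronic energies. Zero-point energy is left out of the electronic energies, and a hydrogen moves in this step. Barriers count from the starting form, in gas-phase electronic energy. The answer to your question is a climb of 6.7 kcal/mol to the saddle point. The barrier is counted from a single conformer and arrangement of the partners, and a lower one may exist. The guess for the barrier, 10.0 kcal/mol, came out 3.3 kcal/mol too high. Counted from the start, the final form is 4.0 kcal/mol higher. On end minus start the forecaster gave 3.0 kcal/mol, which is 1.0 kcal/mol too low. One barrier of the step, forward or back, is near the error of the method.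

Look first at H5a. C8-H5a measures 1.59 Å in the transition structure, and Fe5-H5a is 1.69 Å at the saddle. For C8-H5a at the saddle point the forecast stood at 1.60 Å, 0.01 Å too long. The guess of 1.70 Å for Fe5-H5a in the transition structure turned out 0.01 Å too long. Then go to the ketone oxygen and the amine hydrogen. O4···H3 is 1.93 Å at the saddle, and N3-H3 measures 1.03 Å at the saddle point. O4-C8 measures 1.25 Å at the transition state. Finish on the metal and what it still holds. Fe5-N3 is 2.07 Å in the transition state, and at the saddle point Fe5-P1 stands at 2.23 Å. Fe5-P2 is 2.21 Å in the transition structure, and Fe5-H5b is 1.52 Å at the transition state.

In the final drawing, Fe5 bears a positive charge and O4 a negative one. The step ends at an ion pair, in which O4 is held by H3 on N3. At the end H5a still bridges to Fe5, a contact that is not drawn. No bond lengths are given for the start and the end, as too few were checked.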